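Look at the groups around the reacting atoms in `C[CH2:8]O[C:4](CO)=[O:6]>>C[C@H:8]1O[C@@:4]1(CO)[OH:6]`. C8 is the methylene carbon of an ethyl group: it bears a methyl group, two hydrogens, of which H8 is one, and the ester oxygen. C4 is the carbonyl carbon of the same ester: it carries O6 as its carbonyl oxygen, the ester oxygen and a hydroxymethyl group. What links C8 to C4 in this molecule? One oxygen, the ester oxygen, bridges the two carbons, and they share no bond of their own. The reactant is therefore the ethyl ester of glycolic acid, and you are looking at one step that starts from it. Its class: steps of two public data sets, computed anew, in which bonds between the same elements form, break and change their order in the same pattern.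

So which bonds change? Between the two carbons, C8-C4 forms. And where does H8 go? It moves from carbon to oxygen: C8-H8 breaks and O6-H8 forms. The carbonyl gives up its double bond, as C4-O6 drops to a single bond. At the saddle point the reacting atoms form a ring of four atoms. Does the bridging oxygen change its partners? No: as drawn, it is bonded to C8 and to C4 on both sides of the arrow. The hydroxymethyl group on C4 and the methyl group on C8 also stand on both sides as they were.

What is new in the product, `C[C@H:8]1O[C@:4]1([OH:6])CO`? It has a three-membered ring of C8, C4 and the bridging oxygen. C4 now bears a hydroxyl group, made of O6 and the former H8, and C8 keeps one hydrogen. Both carbons are drawn as stereocentres.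

Gas phase, electronic energies, barriers from the minimum at the reactant end of the path; the geometries come from B3LYP-D3(BJ)/def2-SVP. At B3LYP/def2-SVP this step's barrier is 93.3 kcal/mol, at B3LYP-D3(BJ)/def2-SVP 93.4 kcal/mol: a move by +0.1 kcal/mol. Of its class 95 steps are computed alike: for them that move has a median of -0.5 kcal/mol, and eight of ten lie between -1.4 kcal/mol and 0.0 kcal/mol: this step lies over the upper end of that span. A small median move, -0.5 kcal/mol: what counts on a next step of this class computed alike is the allowance, 0.9 kcal/mol around the barrier at B3LYP/def2-SVP with the median added: it held in eight of ten or more of these steps. This step's own sum, 92.8 kcal/mol, misses its barrier at B3LYP-D3(BJ)/def2-SVP by 0.6 kcal/mol: within the allowance; the allowance is the longer of the span's two sides, so a step beyond the span's nearer end can still lie within the allowance; with nothing added the two barriers lie 0.1 kcal/mol apart; this step is one of the 95 steps counted.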